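Start at the reactant end of the path and check everything atom by atom, with the two molecules still separate. The drawing comes first: `FC(F)(F)[C:4]#[N+:8][O-:9].C/[CH:3]=[CH:1]/c1ccncc1>>C[C@@H:3]1[O:9][N:8]=[C:4](C(F)(F)F)[C@H:1]1c1ccncc1`

As drawn, from left to right, this step is a 1,3-dipolar cycloaddition of a nitrile oxide to an alkene.

What does the drawing itself settle? On the left, C4 carries the trifluoromethyl group and is drawn triple-bonded to N8, and N8 carries O9. N8 bears a formal positive charge and O9 a formal negative one. In the other molecule, C1 and C3 are joined by a double bond; C1 bears the pyridine ring and C3 the methyl group. On the right stands a five-membered ring made of C3, O9, N8, C4 and C1, and no formal charge remains. O9 now links N8 to C3, and C1 links C3 to C4. The trifluoromethyl group stays on C4, the pyridine ring on C1 and the methyl group on C3. Two bonds form: C4-C1 and O9-C3. C1-C3 drops to a single bond, and C4-N8 is drawn double on the right.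

Any number needs its terms stated. The setting, unless another is named: electronic energy, B3LYP-D3(BJ)/def2-SVP, the gas phase, with a barrier measured from the complex of the two partners. By bond order is meant the Wiberg bond order in the IAO basis, by charge the IAO charge.

Where on the path does the transition state lie? The transition state is reached at 30% of the stretch of the path in which the bonds change.

How far apart are C4 and C1 at that place, and O9 and C3? The point at 30% of the stretch of the path in which the bonds change has an electronic energy at B3LYP-D3(BJ)/def2-SVP in the gas phase of 13.8 kcal/mol above the complex of the two partners, with 2.20 Å for C4-C1 (bond order 0.28), 2.40 Å for O9-C3 (0.20).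

What barrier is that, and what height does a second level give? The computed climb comes out as a barrier that comes to 13.8 kcal/mol in electronic energy above the complex of the two partners at B3LYP-D3(BJ)/def2-SVP in the gas phase. A second level gives a barrier that comes to 16.1 kcal/mol in electronic energy above the complex of the two partners at ωB97M-V/def2-TZVP//B3LYP-D3(BJ)/def2-SVP in the gas phase.

Is this transition state early or late? Early or late is judged here by the bond orders: on average the two forming bonds have come 26% of their way at the transition state (early under 40%, late over 60%), which makes it early; the place on the way, in per cent of the stretch, is a second measure.

The atoms at hand stay the same for the next check. Along the path the bonds change in one stage.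

What has become of C4-C1 and O9-C3 at the next point worth inspecting? The point at 75% of the stretch of the path in which the bonds change has an electronic energy at B3LYP-D3(BJ)/def2-SVP in the gas phase of 11.6 kcal/mol below the complex of the two partners, with 1.67 Å for C4-C1 (bond order 0.86), 1.95 Å for O9-C3 (0.64).

Finished there? At 75% of that stretch the path is not yet at its end: the energy there lies 27.6 kcal/mol above the minimum at the product end of the path. The calculation gives a reaction energy that comes to -39.2 kcal/mol in electronic energy between the minima at the two ends of the path at B3LYP-D3(BJ)/def2-SVP in the gas phase. With the geometries unchanged, a better level, ωB97M-V/def2-TZVP, gives this step a reaction energy of -49.5 kcal/mol.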